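In `C[C:8]1=[C:6](O[Si](C)(C)C)[CH2:1]O[CH2:9]1` the ring oxygen stands between C1 and C9, which carry H1 and H9. C6, next to C1, bears the silyloxy group. C8, next to C9, bears the methyl group, and a double bond joins C6 to C8. The ring has five atoms. As drawn, the step runs `C[Si](C)(C)O[C:6]1=[C:8](C)[CH2:9]O[CH2:1]1>>C[Si](C)(C)O[c:6]1[c:8](C)[cH:9]o[cH:1]1.[H][H]`.

As drawn, from left to right, this step is a loss of dihydrogen from a five-membered ring (a 1,4-elimination across the ring).

Two bonds break, H1-C1 and C9-H9, and one forms, H1-H9. The methyl group and the silyloxy group stay on C8 and C6 in the product.

What should happen? From these structures one would expect a single concerted transition state, with no radical or zwitterion on the way. The forecaster reasoned that H1 and H9 would leave in one motion, and that the pi electrons would spread over all five ring atoms. The forecaster pictured one stage on the path, with no intermediate in between. The forecaster judged the silyloxy group and the methyl group too mild in their effect to make one cleavage lead, so the bonds should change together. The forecaster reasoned that two strong carbon-hydrogen bonds must break before the new hydrogen-hydrogen bond and the new ring are fully realized. That cost should set the height of the barrier. The forecaster reasoned that the new ring would give a weaker driving force than a benzene ring would, so the transition state should lie midway.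

Energies are given in electronic energy at B3LYP-D3(BJ)/def2-SVP in the gas phase, unless something else is named, and a barrier is counted from the minimum at the reactant end of the path. In what comes, by bond order is meant the Wiberg bond order in the IAO basis. Along the path the atoms to watch are H1 and H9, and at 1% of the stretch of the path in which the bonds change the electronic energy at B3LYP-D3(BJ)/def2-SVP in the gas phase is 23.2 kcal/mol above the minimum at the reactant end of the path, with H1-H9 at 1.67 Å (bond order 0.04), H1-C1 at 1.17 Å (0.87), C9-H9 at 1.17 Å (0.87).

Where on this stretch does the transition state lie? The transition state lies at 37% of the stretch of the path in which the bonds change. The blind forecast that the transition state would be central holds: judged by how far the bond changes have come at the transition state, 48% on average (under 40% early, over 60% late), the transition state is central; the per cent of the stretch says where it lies on the way, which is another measure.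

How high is the barrier? The calculation gives a 56.2 kcal/mol barrier in electronic energy above the minimum at the reactant end of the path at ωB97M-V/def2-TZVP//B3LYP-D3(BJ)/def2-SVP in the gas phase. Beside it stands a 52.9 kcal/mol barrier in electronic energy above the minimum at the reactant end of the path at B3LYP-D3(BJ)/def2-SVP in the gas phase. The blind forecast of 44.0 kcal/mol for the barrier in electronic energy above the minimum at the reactant end of the path at B3LYP-D3(BJ)/def2-SVP in the gas phase lies 8.9 kcal/mol under the calculated value.

In what sequence do the bonds change? The blind forecast that the two bonds would change together along the path holds: along the path H1-C1 and H1-H9 change together. For the two bonds that break, along the path H1-C1 and C9-H9 change together.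

As to the shape of the whole path, the blind forecast that the path would run in one stage holds: the path has a single stage.

Next the atoms to watch are C1 and C9, and at 49% of the stretch of the path in which the bonds change the electronic energy at B3LYP-D3(BJ)/def2-SVP in the gas phase is 49.9 kcal/mol above the minimum at the reactant end of the path, with H1-H9 at 0.91 Å (bond order 0.64), H1-C1 at 1.65 Å (0.28), C9-H9 at 1.65 Å (0.28). The point at 49% of that stretch is not the path's end: its energy stands 34.6 kcal/mol above the minimum at the product end of the path. The step comes out with a 15.3 kcal/mol reaction energy in electronic energy between the minima at the two ends of the path at B3LYP-D3(BJ)/def2-SVP in the gas phase.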